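How far apart do two kinds of calculation put the barrier of this step, and what do I allow for on the next one of its kind?

Start with the groups on and next to the reacting atoms: one ketene carries a methyl group on its terminal carbon, the other carries an isopropyl group on its terminal carbon, and each central carbon carries just its two double bonds. The reaction as drawn is `C[CH:5]=[C:1]=O.CC(C)C=[C:3]=[O:9]>>CC(C)/C=[C:3]1/[C@H:5](C)[C:1](=O)[O:9]1`.

As drawn, from left to right, this step is a [2+2] cycloaddition of two ketenes to a 4-alkylidene beta-lactone (the diketene type).

In the methyl ketene, C5 holds the methyl group and a hydrogen, and a double bond joins it to C1, the central carbon, whose other double bond goes to an unlabelled oxygen. In the isopropyl ketene, C3 is the central carbon and O9 is its oxygen. The neighbour on the other side of C3 is a carbon with one hydrogen and the isopropyl group, and that carbon takes part in no bond change.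

Two bonds form between the molecules. C5-C3 joins the methyl-bearing carbon of one ketene to the central carbon of the other, and C1-O9 joins the central carbon of the methyl ketene to the oxygen of the isopropyl ketene. In the same step, C5-C1 drops to a single bond and C3-O9 drops to a single bond.

C3, C5, C1 and O9 make up the new four-membered ring, with O9 between C1 and C3. In that ring, C1 bears its unlabelled oxygen as a carbonyl group, C5 is a stereocentre with its methyl group and hydrogen, and C3 bears an exocyclic double bond to the carbon with the isopropyl group.

On geometries from B3LYP-D3(BJ)/def2-SVP throughout: electronic energies in the gas phase, with barriers from the separated molecules. This step's barrier is 19.2 kcal/mol at M06-2X/def2-TZVP and 18.1 kcal/mol at ωB97M-V/def2-TZVP: it moves by -1.1 kcal/mol. Over 266 steps of the class, computed alike, that change has a median of -0.9 kcal/mol; its middle eight tenths run from -1.8 kcal/mol to -0.3 kcal/mol: this step lies inside that span. In eight of ten or more of these steps the class's median, added to the barrier at M06-2X/def2-TZVP, gave the barrier at ωB97M-V/def2-TZVP to within 0.9 kcal/mol: on a next step of the class computed alike allow for that much. Tried on this step: 18.3 kcal/mol expected, 18.1 kcal/mol found at ωB97M-V/def2-TZVP: off by 0.2 kcal/mol, inside the allowance.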